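The forecaster could see the drawn structures, the bonds that change, the level and the medium; it could see no number of the calculation. The step it faced is `O=[N+]([O-])[C:6](/[CH:7]=[CH:2]/CCCC[CH:9]=[CH2:4])=[CH2:3]>>O=[N+]([O-])[C:6]1=[CH:7][C@@H:2]2CCCC[C@H:9]2[CH2:4][CH2:3]1`.

As drawn, from left to right, this step is an intramolecular Diels-Alder reaction.

What do the structures show? The reactant is an open chain. C6 carries the nitro group and is double-bonded to the methylene end C3. A single bond joins C6 to C7, and C7 is double-bonded to C2. From C2 a tether of four methylene carbons runs to C9, which is double-bonded to the terminal carbon C4. Two bonds form, C2-C9 and C3-C4. C7-C6 rises to a double bond, while C2-C7, C6-C3 and C9-C4 drop to single bonds. The product holds two fused six-membered rings, and the nitro group stands on one of them. The ring fusion at the saddle point is trans.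

What could be reasoned from this alone? The forecaster reasoned that the nitro group would leave the two conjugated double bonds strongly electron-poor. It expected the unactivated alkene to donate into their low-lying empty orbital. To the forecaster, the nitro group on C6 should concentrate acceptor character on the neighbouring end C3. The alkene should have its largest donor character on its unsubstituted end C4. The forecaster concluded that C3-C4 should be the better developed new bond and that C2-C9 should lag and be noticeably longer. It expected a central transition state, midway along the path.

How high should the climb be? The forecaster judged that the trans ring fusion would need an extended tether with somewhat poorer alignment. It expected a barrier a little above that of a comparably activated intermolecular cycloaddition. The entropic advantage of the single molecule should temper that rise.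

The calculation can now speak, and the height of the climb comes up for settling. Energies are given in electronic energy at ωB97M-V/def2-TZVP//B3LYP-D3(BJ)/def2-SVP in the gas phase and a barrier is counted from the minimum at the reactant end of the path, unless something else is named. One question is what a surrounding medium does to the barrier. Going from the gas phase to the SMD (solvation model based on density) continuum model of acetonitrile at B3LYP-D3(BJ)/def2-SVP, in electronic energy, lowers the barrier, counted from the reactant at its lowest located minimum, by 1.3 kcal/mol. Going from the gas phase to the SMD (solvation model based on density) continuum model of toluene at B3LYP-D3(BJ)/def2-SVP, in electronic energy, moves the barrier, counted from the reactant at its lowest located minimum, by 0.6 kcal/mol: the two values count as about the same.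

Now the choice of method. On the geometries optimised at B3LYP-D3(BJ)/def2-SVP, the saddle point's and those of the minima on both sides, the barrier in electronic energy above the minimum at the reactant end of the path in the gas phase comes to 12.4 kcal/mol at B3LYP-D3(BJ)/def2-SVP, 18.1 kcal/mol at M06-2X/def2-TZVP, 12.5 kcal/mol at PBE0-D3(BJ)/def2-TZVP, 18.7 kcal/mol at ωB97X-D/6-311+G(d,p) and 19.0 kcal/mol at ωB97M-V/def2-TZVP. The blind forecast of 27.0 kcal/mol for the barrier in electronic energy above the minimum at the reactant end of the path at ωB97M-V/def2-TZVP//B3LYP-D3(BJ)/def2-SVP in the gas phase turned out 8.0 kcal/mol too high.

What lies at the far end of the step? Across the whole reaction the calculation places a reaction energy that comes to -50.4 kcal/mol in electronic energy between the minima at the two ends of the path at ωB97M-V/def2-TZVP//B3LYP-D3(BJ)/def2-SVP in the gas phase. The profile between the two ends is simple to state: the path has a single stage.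

Next come the two new bonds at the saddle point. The optimised structure has C2-C9 measuring 2.44 Å at the transition state. The forecast of 2.45 Å for C2-C9 turned out 0.01 Å too long, which counts as a hit. Its partner in the new ring appears as C3-C4 measuring 2.19 Å. The forecast of 2.12 Å for C3-C4 turned out 0.07 Å too short, which counts as a hit. The product has C2-C9 measuring 1.54 Å at the product end of the path and C3-C4 measuring 1.53 Å.

The last question is the look of the saddle point, and for that the bonds need a second measure. The charges are IAO charges and the bond orders are of Wiberg's kind, in the IAO basis, at B3LYP-D3(BJ)/def2-SVP. How far have the two forming bonds come? The saddle point carries C2-C9 with a bond order of 0.24 at the transition state and C3-C4 with a bond order of 0.38. Other bonds appear there as C7-C6 with a bond order of 1.28 and C2-C7 with a bond order of 1.58. Next to them stand C6-C3 with a bond order of 1.46 and C9-C4 with a bond order of 1.57. C2-C9 stands at 25% of its change in bond order, and C3-C4 stands at 37% of its change in bond order. On average the two forming bonds stand at 31% of their change in bond order. The blind forecast that the transition state would be central does not hold: this is an early transition state.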